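At the reactant end of the path every bond is still as drawn on the left of this reaction: `c1ccc([N-:9][N+:6]#[CH:4])cc1.c1csc([CH:3]=[O:1])c1>>c1ccc([N:9]2[N:6]=[CH:4][O:1][C@H:3]2c2cccs2)cc1`. The step drawn here, read from left to right, is a 1,3-dipolar cycloaddition of a nitrile imine to a carbonyl group. The nitrile imine `c1ccc([N-:9][N+:6]#[CH:4])cc1` has as its reacting part the chain of C4, N6 and N9. C4 is a terminal carbon that carries one hydrogen and is joined to N6 by a triple bond. N6 bears the formal positive charge and has no substituent beyond its two chain neighbours. N9 bears the formal negative charge and, as its other substituent, a phenyl ring. The carbonyl partner `c1csc([CH:3]=[O:1])c1` is an aldehyde. Its carbon, C3, carries one hydrogen, is joined to O1 by a double bond, and is attached to a thiophene ring at the ring carbon next to sulfur. O1 carries no substituent.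

Two bonds form, and each joins an end of the chain to an atom of the carbonyl group. C4-O1 is one new bond, and N9-C3 is the other. C4-N6, drawn as a triple bond on the left, drops to a double bond. O1-C3 drops to a single bond. N6-N9 is drawn as a single bond on both sides of the reaction. Along the path, C4, N6, N9, C3 and O1 are the reacting atoms, and at the saddle point they form a ring of five atoms.

The right-hand end of the path is `c1ccc([N:9]2[N:6]=[CH:4][O:1][C@H:3]2c2cccs2)cc1`. Its new ring has five members, which run N9, N6, C4, O1, C3 and back to N9. The formal charges of the nitrile imine are gone from this structure. C4 keeps its hydrogen and now stands between N6 and O1. N9 keeps its phenyl ring and now has C3 as a ring neighbour. C3 keeps its hydrogen and its thiophene ring, and it is now a saturated ring carbon bonded to both O1 and N9, drawn with one definite configuration. The groups at the reacting atoms are thus a phenyl ring on N9, a thiophene ring and a hydrogen on C3, and a hydrogen on C4.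

At B3LYP-D3(BJ)/def2-SVP in the gas phase: electronic energies, counted from the complex of the two partners; a bond's progress is the share made of its change in Wiberg bond order between the path's two ends. 10.2 kcal/mol is the barrier, -38.0 kcal/mol the reaction energy. The saddle point in numbers: C4-O1 1.95 Å (bond order 0.33) and N9-C3 2.41 Å (bond order 0.21). 25%: so far, on the mean, the two forming bonds have come at the saddle point; over 54 steps of the class, computed alike, the median is 26%, and the middle eight tenths run from 25% to 29%: this step lies at the lower edge of that span, within a point of its end. Up to a reaction energy of -42.9 kcal/mol, their median, these steps make up the more downhill half, with saddle points at a median of 26%; the other half at 27%: within a point of each other: in this class the two halves do not part; this step is of the less downhill half. Three classes, computed alike and ordered by their median reaction energies, each with that median and, behind it, the median of how far the bonds have come at its saddle points: this step's own class, 54 steps: -42.9 kcal/mol, 26%; 39 steps of the kind an uncatalysed four-centre hydrosilylation of carbon dioxide: -12.1 kcal/mol, 49%; 76 steps of the kind a 1,3-dipolar cycloaddition of nitrous oxide to an alkene: +0.9 kcal/mol, 42%. Eight of ten or more of the steps of this step's class keep within 3 points of its median; allow for as much on a next step of the class. At the more reliable ωB97M-V/def2-TZVP the median reaction energy for the 1,3-dipolar cycloaddition of nitrous oxide to an alkene would be about -5 kcal/mol in place of +0.9 kcal/mol, so over half of the steps counted for it are downhill, not uphill.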